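Notes to self on the ring closure with loss of dihydrogen from `C[CH2:6]OC(N)[CH:9]=O`.

The forecaster thought, on seeing the structures, that this was a costly thermal loss of dihydrogen from two carbon centres. It reasoned that nothing polar or pericyclic would help the reacting atoms along. The forecaster argued that the two hydrogens would have to move across a geometry already compressed by the small ring being made. The forecaster judged that the neighbouring groups would help little: the carbonyl on C9 might make H9 somewhat hydridic, the ether oxygen and the methyl group on C6 should donate only weakly, and the amino group was thought to be a spectator. From all this the forecaster expected a very high barrier. The forecaster assumed an energetically costly product, so it reasoned that the transition state should look like the product and would be late. The forecaster pictured C6-C9 as already on the way to a bond at that point, and it expected C9-H9 to be clearly stretched.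

Now what the drawing itself says, for my own bookkeeping. The full labelled reaction is `C[CH2:6]OC(N)[CH:9]=O>>C[CH:6]1OC(N)[C:9]1=O.[H][H]`. C6 is the methylene carbon of the ethyl group, next to the ether oxygen, and it carries H6. C9 is the aldehyde carbon and it carries H9. Between C6 and C9 sit the ether oxygen and the carbon that bears the amino group, so joining C6 to C9 gives a four-membered ring with one oxygen in it, `C[CH:6]1OC(N)[C:9]1=O`, and the carbonyl stays on C9. Four bonds are involved. C6-H6 breaks. C9-H9 breaks. C6-C9 forms. H9-H6 forms, and that pair leaves as `[H][H]`. The reacting atoms C6, H6, H9 and C9 make up a ring of four atoms at the transition state.

Geometry comes next. The starting lengths of the two bonds to hydrogen are C6-H6 at 1.11 Å at the reactant end of the path and C9-H9 at 1.12 Å. At the saddle point the optimised structure has C6-C9 at 1.88 Å at the transition state, to be set against C6-C9 at 1.53 Å at the product end of the path. On this carbon-carbon distance, the blind forecast of 2.10 Å for C6-C9 at the transition state is 0.22 Å longer than the calculated value. For the aldehyde hydrogen the calculation finds C9-H9 at 1.45 Å. The forecast of 1.40 Å for C9-H9 is 0.05 Å shorter than the calculated value and counts as a hit. The other two distances, noted for completeness, are C6-H6 at 1.58 Å and H9-H6 at 1.02 Å; the free molecule ends up with H9-H6 at 0.76 Å at the product end of the path. Comparing the two breaking bonds, C9-H9 at the transition state, 1.45 Å, is shorter than C6-H6, 1.58 Å.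

Then the energy. Convention for these notes: energies are given in electronic energy at ωB97M-V/def2-TZVP//B3LYP-D3(BJ)/def2-SVP in the gas phase, unless something else is named, and a barrier is counted from the minimum at the reactant end of the path. The climb out of the reactant comes out as a barrier in electronic energy above the minimum at the reactant end of the path at ωB97M-V/def2-TZVP//B3LYP-D3(BJ)/def2-SVP in the gas phase that comes to 92.8 kcal/mol. The blind forecast of 90.0 kcal/mol for the barrier in electronic energy above the minimum at the reactant end of the path at ωB97M-V/def2-TZVP//B3LYP-D3(BJ)/def2-SVP in the gas phase lies 2.8 kcal/mol under the calculated value. Across the whole step the computed result is a 24.0 kcal/mol reaction energy in electronic energy between the minima at the two ends of the path at ωB97M-V/def2-TZVP//B3LYP-D3(BJ)/def2-SVP in the gas phase. As to the course of the path, the path has a single stage.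

What remains is how far each bond has come at the saddle point. A word on terms: by bond order is meant the Wiberg bond order in the IAO basis, by charge the IAO charge, at B3LYP-D3(BJ)/def2-SVP. Going through the bonds one by one, C6-H6 has made 81% of its change in bond order at the transition state, and C9-H9 has made 56% of its change in bond order. For the two bonds being made, C6-C9 has made 53% of its change in bond order, and H9-H6 has made 29% of its change in bond order. Of the pairs that can be set side by side, at the transition state, C6-H6 is further along than C6-C9, and at the transition state, C9-H9 is further along than H9-H6. Over the whole set, on average the four forming and breaking bonds stand at 55% of their change in bond order at the transition state. Regarding where that puts the saddle point along the path, the blind forecast that the transition state would be late does not hold: the saddle point is central.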